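`COC(=O)[N-:8][N+:7](C)=[CH2:9].N#CC[C:6]#[CH:2]>>COC(=O)[N:8]1[N:7](C)[CH2:9][C:6](CC#N)=[CH:2]1`

`COC(=O)[N-:8][N+:7](C)=[CH2:9].Brc1ccc([C:6]#[CH:2])cc1>>COC(=O)[N:8]1[N:7](C)[CH2:9][C:6](c2ccc(Br)cc2)=[CH:2]1`

The two reactions shown share their class: either one, taken from left to right as drawn, is a 1,3-dipolar cycloaddition of an azomethine imine to an alkyne.

Both reactions start from the same azomethine imine: a methylene carbon, C9, is double-bonded to N7, which carries a methyl group and a positive charge, and N7 is joined to N8, which carries the methoxycarbonyl group and a negative charge. The partner on the left is in each case a terminal alkyne, with C2 as the end bearing hydrogen and C6 as the carbon bearing the substituent. In the cyanomethyl member that substituent is a methylene with a cyano group on it; in the 4-bromophenyl member it is a benzene ring with bromine opposite the point of attachment. On the right-hand side of each reaction stands one neutral molecule, a five-membered ring made of N8, N7, C9, C6 and C2. Two bonds are new there: C9-C6 forms and N8-C2 forms. No atoms bonded on the left are parted on the right. C9-N7 drops to a single bond, and C6-C2, triple on the left, is a double bond in the ring. The formal charges on N7 and N8 are gone. The one group that changes between the members stands directly on C6, an atom whose bonds change, on both sides: on the alkyne carbon at the left and on the ring carbon at the right, where C6 is bonded to C9 and C2.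

Reactants and products keep their gas-phase structures, and the solvent model is applied to these in a single-point calculation; one definition serves both members: right-hand side less left-hand side, taken between the separate, relaxed molecules of the two sides; lower means more negative or less positive, and a lower member is named only where the two differ by more than 1.0 kcal/mol; the level B3LYP-D3(BJ)/def2-SVP and electronic energy are common to the four reaction energies.

In the gas phase the reaction energy of the cyanomethyl member is -71.4 kcal/mol and that of the 4-bromophenyl member -69.9 kcal/mol; the cyanomethyl member's reaction energy is the lower of the two, by 1.5 kcal/mol.

The cyanomethyl member's reaction energy in a conductor-like polarizable continuum model of toluene amounts to -68.2 kcal/mol, the 4-bromophenyl member's to -67.1 kcal/mol; the two differ by 1.1 kcal/mol, with the cyanomethyl member the lower.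

Subtracting the cyanomethyl member's reaction energy from the 4-bromophenyl member's gives the energy of a formal exchange: the 4-bromophenyl member's reaction forwards, the cyanomethyl member's backwards.

From the gas phase to the conductor-like model of toluene, +3.2 kcal/mol is the shift of the cyanomethyl member's reaction energy and +2.8 kcal/mol that of the 4-bromophenyl member's; the difference reads +1.5 kcal/mol in the gas phase and +1.1 kcal/mol in the conductor-like model of toluene and so changes by 0.4 kcal/mol.

Within the class (79 counted pairs from 92 reactions), by size, reaction energies shift by 2.9 kcal/mol in the median and differences change by 0.4 kcal/mol; eight in ten differences change by no more than 1.0 kcal/mol; ranking is possible in the gas phase for 55 pairs: in the conductor-like model of toluene the ranking comes out the same in 54, opposite in none, too close to call in 1; that count includes this pair.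

For a pair of the class that was not counted, the difference in the gas phase is kept as the estimate in the conductor-like model of toluene, with 1.0 kcal/mol either way covering eight cases out of ten; of the 55 ranked pairs the ranking survives in 54; for a single reaction energy the median shift is 2.9 kcal/mol, two times the difference's 0.4 kcal/mol or more; whether the continuum model is right in itself, these counts do not say.

This pair's own difference changes by 0.4 kcal/mol between the two settings, within the rule's 1.0 kcal/mol; the ranking is the same both times: the cyanomethyl member lies lower in the gas phase and in the conductor-like model of toluene.

How often such an estimate holds was counted on some computed cases of the class; for further cases it may hold less often.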